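Start with what is on the page: `c1c(Cl)ccc(CNC(=O)/[CH:5]=[CH:6]/c2oc(cc2)[N+]([O-])=O)c1.[cH:7]1o[cH:9][cH:4][cH:1]1>>c1(oc(cc1)[C@@H:6]1[C@H:7]2[CH:1]=[CH:4][C@H:9](O2)[C@H:5]1C(NCc1ccc(cc1)Cl)=O)[N+](=O)[O-]`. The substrate, `[O-][N+](c1oc(cc1)/[CH:6]=[CH:5]/C(=O)NCc1ccc(Cl)cc1)=O`, is a secondary amide. Its carbonyl carbon sits on C5 of the alkene C5-C6, and C6 carries a furan ring with a nitro group on it. The amide nitrogen bears a benzyl group with a chlorine on its ring. The other reactant is the furan, `o1[cH:7][cH:1][cH:4][cH:9]1`, whose oxygen is bonded to C7 and C9, with C1 and C4 completing the ring. In the product, C6-C7 and C5-C9 are new bonds, and the furan oxygen bridges C7 and C9. As drawn, C5-C6, C7-C1 and C4-C9 each drop to a single bond, and C1-C4 becomes double.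

The reaction is a Diels-Alder reaction.

The forecaster saw the drawings, the changing bonds, the method and the questions, but no number. The forecaster reasoned that furan would be a poor diene because the reaction would sacrifice the stabilisation of its ring. It reasoned that the alkene should be a good partner, with an amide on one carbon and a strongly electron-poor nitrofuryl ring on the other. The forecaster judged the amide a weak acceptor because its nitrogen lone pair would feed the carbonyl group. The forecaster judged the nitrofuryl ring much stronger since charge on C6 could spread through that ring into the nitro group. Furan should therefore donate mainly into C5, with negative charge developing on C6. The forecaster expected C5-C9 to be the shorter new bond at the transition state and C6-C7 to be clearly the longer one. For the barrier, it reasoned that the strong acceptor should take some height off. The forecaster judged that having substituents on both alkene carbons should add some back.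

Now for the calculation.

Energies and geometries were obtained with the neural network potential OrbMol v2. The potential approximates ωB97M-V/def2-TZVPD. Energies and geometries both carry a correction from a small network taught on related steps at the potential's target DFT level.

Barriers count from the separate molecules, as gas-phase electronic energy.

How high is the climb? The calculation gives a barrier that comes to 17.9 kcal/mol. The path began from a single initial conformer.

The blind forecast of 17.0 kcal/mol for the barrier lay 0.9 kcal/mol too low.

For the reaction itself there is an energy of reaction of -11.5 kcal/mol between the separated, relaxed molecules of both sides.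

Next, the bonds. The product structure has a C6-C7 separation of 1.57 Å at the product end of the path and C5-C9 measuring 1.57 Å at the product end of the path.

Wiberg bond orders and charges stem from GFN2-xTB.

The alkene bond of the substrate appears at the transition state with a bond order of 1.38 for C5-C6 at the saddle. Inside the furan ring the picture there includes a bond order of 1.30 for C7-C1, a bond order of 1.56 for C1-C4 and a bond order of 1.29 for C4-C9. The two new bonds carry a bond order of 0.36 for C6-C7 and a bond order of 0.37 for C5-C9.

That leaves the distances a chemist would draw on the structure. The computed saddle point shows C6-C7 measuring 2.10 Å at the transition state.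

The guess of 2.42 Å for C6-C7 was 0.32 Å too long.

Its partner bond on the other side of the ring shows C5-C9 measuring 2.11 Å at the saddle point.

The forecast of 2.05 Å for C5-C9 was 0.06 Å too short.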